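What sits at the reacting atoms? Read it off the reaction as drawn: `O=[C:4]=[C:7](Cl)Cl.FC(F)(F)[C:8]#[CH:2]>>O=[C:4]1[C:7](Cl)(Cl)[CH:2]=[C:8]1C(F)(F)F`. The step drawn here, read from left to right, is a [2+2] cycloaddition of a ketene with an alkyne to a cyclobutenone. Take the ketene: C4 carries the oxygen through a double bond, and C7 carries two chlorine atoms. Now the alkyne: C8 carries the trifluoromethyl group, and C2 carries a hydrogen atom. You have four reacting carbons, two from each molecule. Which end of the alkyne meets which end of the ketene? The drawing answers that: C7 bonds to C2, the alkyne carbon with the hydrogen atom, and C4 bonds to C8, the alkyne carbon with the trifluoromethyl group. What becomes of the multiple bonds you started with? C7-C4, double in the ketene, drops to a single bond. C8-C2, triple in the alkyne, is double in the product. And how many neighbours does each substituted carbon have in the product? C7 has four, and C8 has three. No structure was relaxed in a solvent model: each such model acts on the gas-phase geometries as they are; all barriers rest on electronic energies from B3LYP-D3(BJ)/def2-SVP; every barrier is taken from the separated molecules. For this step a barrier of 16.5 kcal/mol in the gas phase stands beside one of 14.3 kcal/mol in a conductor-like polarizable continuum model of acetonitrile: a change of -2.2 kcal/mol. In the class as counted, 80 steps, the shifts centre on a median of -1.7 kcal/mol, with eight of ten inside -3.2 kcal/mol to -0.4 kcal/mol; this step belongs to those counted and lies within that span. Turning to a further step of this class, the barrier in the gas phase less 1.7 kcal/mol serves as the estimate of the one in the conductor-like model of acetonitrile; the margin on that is 1.5 kcal/mol, the span's greatest distance from the median; no error of a continuum model is in that margin, only the spread of the shift; the margin of this class is larger than half of its median shift (1.5 kcal/mol against 1.7 kcal/mol): in eight of ten counted steps the barrier shifts the same way, by -3.2 kcal/mol at one end and -0.4 kcal/mol at the other. With this step's own numbers the rule reads 16.5 kcal/mol less 1.7 kcal/mol, or 14.8 kcal/mol; the barrier computed in the conductor-like model of acetonitrile is 14.3 kcal/mol, a distance of 0.5 kcal/mol, inside the margin; with nothing taken off the gap would be 2.2 kcal/mol.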